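What changes in the step `O=CC[C:3]1(F)[N:2]=[N:7]1>>O=CC[C:3]F.[N:2]#[N:7]`, and between which atoms? C3 carries a fluorine atom and a methylene group, and that methylene group bears the aldehyde group. As drawn, from left to right, this step is a loss of dinitrogen from a diazirine to a carbene. The reactant, `O=CC[C:3]1(F)[N:2]=[N:7]1`, holds a three-membered ring. C3 is bonded to both N2 and N7 in that ring, and N2 and N7 are joined to each other by a double bond. On the product side stand two separate molecules. One is the carbene `O=CC[C:3]F`, in which C3 is bonded to the fluorine atom and the methylene carbon alone. The other is dinitrogen, `[N:2]#[N:7]`, with N2 and N7 joined by a triple bond. C3-N2 breaks and C3-N7 breaks. No new bond joins atoms that were apart in the reactant.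

One set of geometries, optimised at B3LYP-D3(BJ)/def2-SVP, serves both levels; electronic energies in the gas phase are used throughout; a reaction energy is the difference between the separate, relaxed molecules of the two sides. The reaction energy of this step is 13.8 kcal/mol at B3LYP-D3(BJ)/def2-SVP, 6.3 kcal/mol at B3LYP-D3(BJ)/def2-TZVP; the shift is -7.5 kcal/mol. For this class (106 counted steps), the shift has its median at -7.9 kcal/mol; -8.5 kcal/mol to -7.2 kcal/mol holds eight of ten; among those counted, this step lies inside that span. With a further step of this class in hand, the reaction energy at B3LYP-D3(BJ)/def2-TZVP is estimated as the one at B3LYP-D3(BJ)/def2-SVP less 7.9 kcal/mol, usually to within 0.7 kcal/mol, that span's farthest reach from its median; the margin tells how well the one level can stand in for the other in this class, not how accurate either is. This step by the rule: 13.8 kcal/mol less 7.9 kcal/mol comes to 5.9 kcal/mol; at B3LYP-D3(BJ)/def2-TZVP the calculation gives 6.3 kcal/mol, 0.4 kcal/mol away, inside the margin; taken over unchanged, the value at B3LYP-D3(BJ)/def2-SVP would lie 7.5 kcal/mol from the one at B3LYP-D3(BJ)/def2-TZVP.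

How often such an estimate holds was counted on some computed cases of the class; for further cases it may hold less often.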